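Look at the two reactants as drawn before you think about any energy. The amino member is `CC(N)/C(N)=C\N`, and its labelled reaction is `N/[C:2](=[CH:7]/[NH2:1])[CH:6](N)[CH3:3]>>[H]/[N:1]=[CH:7]/[C:2](N)=[CH:6]/N.[CH4:3]`. The hydrogen member is `[CH3:3][CH:6](N)/[CH:2]=[CH:7]\[NH2:1]`. What do they share? In both, N1 carries H1 and is bonded to C7, C7 is double-bonded to C2, C2 is bonded to C6, and C6 carries an amino group and the methyl carbon C3. In the products you find methane beside a conjugated chain. C3-H1 forms, N1-H1 breaks and C3-C6 breaks. The reacting atoms form a ring of six atoms at the transition state.

What is changed? Only the group on C2: an amino group in one member, a hydrogen atom in the other. Where does C2 sit? It is a ring atom, bonded to C6, which gives up its bond to C3, and to C7. C2 itself has no part in the three bonds that form or break.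

What would you say from the structures alone? The forecaster pictured H1 as proton-like, and it reasoned that the chain from N1 to C6 would take a share of positive charge. The forecaster argued that the lone pair of an amino group on C2 should feed electron density into that chain and should stabilise the transition state against the reactant. It also thought that two nitrogen groups on one double bond would compete and repel in the reactant, a burden expected to ease when C3 is gone. The forecaster expected the amino member to have the lower barrier, with a moderate gap, since it judged C2 to be the ring position least involved in bond making and breaking.

A word on conventions: energies are given in electronic energy at B3LYP-D3/TZVP in the gas phase, unless something else is named, and a barrier is counted from the reactant as the data set optimised it on its own. The energies are the RGD1 data set's own, at B3LYP-D3/TZVP; the set assigned each saddle point to its reaction with a trained classifier and reports no path followed from any of them at a DFT level; bond orders and charges are ours, at B3LYP-D3(BJ)/def2-SVP on the data set's geometries. On the two barriers, the blind forecast that the amino member would have the lower barrier holds: the barrier in electronic energy at B3LYP-D3/TZVP in the gas phase (above the reactant as the data set optimised it on its own) for the amino member, 48.3 kcal/mol, is lower than that for the hydrogen member, 53.4 kcal/mol. Stated as one difference, the barrier in electronic energy at B3LYP-D3/TZVP in the gas phase (above the reactant as the data set optimised it on its own) of the amino member lies 5.1 kcal/mol below that of the hydrogen member. The blind forecast of 3.0 kcal/mol for the gap by which the amino member would lie below the other, both barriers taken in electronic energy at B3LYP-D3/TZVP in the gas phase (above the reactant as the data set optimised it on its own), came out 2.1 kcal/mol too small.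

Now set the two saddle points side by side. You need one more convention: charges are IAO charges and bond orders are Wiberg bond orders in the IAO basis, at B3LYP-D3(BJ)/def2-SVP on the data set's geometries. The neighbour of C2 is C6. The bond to ask about is C3-C6. In one member, at the transition state of the amino member, C3-C6 is further along than C3-H1, and at the transition state of the amino member, N1-H1 is less advanced than C3-C6. In the other, at the transition state of the hydrogen member, C3-H1 is less advanced than C3-C6, and at the transition state of the hydrogen member, N1-H1 is less advanced than C3-C6. Where on the scale between reactant and products do they stand? In the calculation, the transition state is central in both members. What about lengths and charges? Here the two members are about the same in the C3-H1 distance, the N1-H1 distance, the C3-C6 distance, the charge on H1, the charge on N1 and the charge on C3, all at the transition state. At the carbon that gives up the methyl group, you find C6 with a charge of 0.03 e at the transition state of the amino member and C6 with a charge of 0.05 e at the transition state of the hydrogen member. And the product side? There the reaction energy in electronic energy at B3LYP-D3/TZVP in the gas phase (between the molecules of the two sides, each as the data set optimised it on its own) for the hydrogen member, 8.8 kcal/mol, is higher than that for the amino member, 1.3 kcal/mol.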